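`[CH:9]#[N+:8][NH-:2].C/[CH:1]=[CH:3]\CC#N`

I start with what stays put. Both reactions use the same molecule, `[CH:9]#[N+:8][NH-:2]`, and in both it meets an alkene with a methyl group on C1. The first reaction as drawn is `[CH:9]#[N+:8][NH-:2].C/[CH:1]=[CH:3]\CC#N>>C[C@@H:1]1[CH:9]=[N:8][NH:2][C@@H:3]1CC#N`. Two bonds form, C9-C1 and N2-C3. C1-C3 drops to a single bond, and N8-C9 drops from a triple to a double bond. A ring of five atoms closes, made of C1, C9, N8, N2 and C3.

Now the one change. The cyanomethyl member has the cyanomethyl group on C3. The nitro member has the nitro group there instead, as in `C/[CH:1]=[CH:3]\[N+](=O)[O-]`. Each group is attached directly to C3, and C3 gains a bond. The cyanomethyl group reaches C3 through its methylene carbon, the nitro group through its nitrogen.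

I have four questions. How high is each barrier? What does N2-C3, the bond at the changed atom, look like at each transition state? What about C9-C1, at the other end of the alkene? Where does each step end?

I take the barrier now. What follows is electronic energy at ωB97M-V/def2-TZVP on geometries from B3LYP-D3(BJ)/def2-SVP in the gas phase, with each barrier counted from the separated molecules, wherever nothing else is named. Going from the cyanomethyl member to the nitro member lowers the barrier in electronic energy above the separated molecules at ωB97M-V/def2-TZVP//B3LYP-D3(BJ)/def2-SVP in the gas phase by 2.2 kcal/mol, from 7.2 kcal/mol to 5.0 kcal/mol.

Next I look at each member's transition state, where the reacting atoms form a ring of five atoms. By bond order is meant the Wiberg bond order in the IAO basis, by charge the IAO charge, at B3LYP-D3(BJ)/def2-SVP. I go to the changed atom and its incoming nitrogen. N2-C3 at the transition state of the nitro member, 2.51 Å, is longer than that bond at the transition state of the cyanomethyl member, 2.47 Å.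

Then I turn to the other new bond and to two of the carbons. The two members are about the same in the C9-C1 distance, the charge on C9 and the charge on C3, all at the transition state.

N2 is the atom bonding to C3, so its charge is my next stop. The charge on N2 at the transition state of the cyanomethyl member, -0.36 e, is more negative than that at the transition state of the nitro member, -0.33 e. I check C1 as well, the alkene carbon that receives C9. The charge on C1 at the transition state of the nitro member, -0.10 e, is more positive than that at the transition state of the cyanomethyl member, -0.13 e.

Where do these saddle points sit on the path? The transition state is early in both members.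

I follow the step to its end, the closed ring. The reaction energy in electronic energy between the separate, relaxed molecules of the two sides at ωB97M-V/def2-TZVP//B3LYP-D3(BJ)/def2-SVP in the gas phase for the cyanomethyl member, -69.1 kcal/mol, is higher than that for the nitro member, -71.6 kcal/mol.

I take one more look at the two barriers. The barrier in electronic energy above the separated molecules at B3LYP-D3(BJ)/def2-SVP in the gas phase for the nitro member, 1.3 kcal/mol, is lower than that for the cyanomethyl member, 3.3 kcal/mol.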